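`C[SiH:3](C)[CH2:2]/[CH:5]=[CH:8]/c1ccc(Cl)cc1>>C[SiH:3](C)[C@@H:8](c1ccc(Cl)cc1)[CH:5]=[CH2:2]`

`CC(C)C/[CH:8]=[CH:5]/[CH2:2][SiH:3](C)C>>CC(C)C[C@H:8]([CH:5]=[CH2:2])[SiH:3](C)C`

The two reactions drawn here belong to one class: read from left to right, each is a 1,3-silyl shift of an allylsilane.

What stays the same in both reactions is the working part of the molecule. Each starting material carries a dimethylsilyl group on the methylene carbon C2, and its silicon, Si3, also holds one hydrogen. C2 is joined to C5, and C5 is double-bonded to C8. In the 4-chlorophenyl member and the isobutyl member alike, the new bond Si3-C8 forms and the bond Si3-C2 breaks. In the same step, C5-C8 drops to a single bond and C2-C5 rises to a double bond. The two methyl groups and the hydrogen stay on silicon, so the silyl group is intact at the other end of the three-carbon chain.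

The one group that is changed sits on C8, the atom that gains the bond to silicon. In the 4-chlorophenyl member, C8 carries a benzene ring, with chlorine on the ring carbon opposite the point of attachment. In the isobutyl member, C8 carries a methylene carbon joined to a carbon bearing two methyl groups. Each product has a terminal vinyl group, made up of C2 and C5, on C8. In each product C8 holds four different groups: hydrogen, silyl, vinyl and the changed group.

At 1.0 kcal/mol or less a gap counts as too close to call; each structure is optimised at B3LYP-D3(BJ)/def2-SVP, and the harmonic frequencies are computed on it at the same level; the barriers are given at B3LYP-D3(BJ)/def2-SVP, in the gas phase, all of them; for either member a barrier is the height above the reactant at its lowest located minimum; a free energy here means 298.15 K and an ideal gas at 1 atm for every molecule.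

In electronic energy, the 4-chlorophenyl member has a barrier of 48.2 kcal/mol and the isobutyl member one of 51.3 kcal/mol: the 4-chlorophenyl member has the lower barrier, by 3.1 kcal/mol.

In free energy the calculation gives 48.3 kcal/mol for the 4-chlorophenyl member and 51.3 kcal/mol for the isobutyl member; the gap is 3.0 kcal/mol, and the lower barrier is the 4-chlorophenyl member's.

With the change of the kind of energy the 4-chlorophenyl member's barrier moves by +0.1 kcal/mol and the isobutyl member's by 0.0 kcal/mol; the gap, the isobutyl member's barrier less the 4-chlorophenyl member's, goes from +3.1 kcal/mol to +3.0 kcal/mol: a move of 0.1 kcal/mol.

With 257 pairs of 198 reactions of this class counted, a gap moves by 0.3 kcal/mol in the median where a barrier moves by 0.4 kcal/mol (sizes alone), and by 0.6 kcal/mol or less in eight pairs of ten; among the 166 pairs with a called gap in electronic energy the order is the same in free energy for 153, the other way round for none and too close to call for 13; the count takes in this pair too.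

As for a further pair of this class, the gap in free energy is estimated as the gap in electronic energy, plus or minus 0.6 kcal/mol in eight cases of ten; against a gap's 0.3 kcal/mol, a barrier's own median move is 0.4 kcal/mol: more, but not twice as much; the 0.6 kcal/mol comes from the spread of the gaps' moves and says nothing of the error of the harmonic treatment.

For this pair the gap's move is 0.1 kcal/mol: within the 0.6 kcal/mol that covers eight cases of ten; the 4-chlorophenyl member has the lower barrier in electronic energy and in free energy alike: the order holds.

How often such an estimate holds was counted on some computed cases of the class; for further cases it may hold less often.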